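`C[Se@@:7](=[O:9])[C:2](C)(CCCC#N)[CH3:6]`

H6-O9 is the one bond to be made, and H6-C6 and C2-Se7 are the two to be broken, in the reaction `C[Se@@:7](=[O:9])[C:2](C)(CCCC#N)[CH3:6]>>C[Se:7][OH:9].C[C:2](CCCC#N)=[CH2:6]`. The step drawn here, read from left to right, is a selenoxide syn elimination. The reactant is a single molecule, and Se7 is drawn as a stereocentre. Its three drawn neighbours are a methyl group, O9 through a double bond, and C2. C2 bears no hydrogen: its four neighbours are Se7, C6, an unlabelled methyl group and a chain of three methylene groups ending in a cyano group. C6 is itself a methyl group in the reactant, and H6 is one of its three hydrogens. O9 and H6 are linked through Se7, C2 and C6. In the step, H6-C6 breaks and H6-O9 forms, which places H6 on O9. C2-Se7 breaks as well, and this parts the reactant into two products. C6-C2 rises to a double bond, giving the alkene `[CH2:6]=[C:2](C)CCCC#N`, in which C6 is a methylene end and C2 bears the methyl group and the chain. The other product is `C[Se:7][OH:9]`, where Se7 bears the methyl group and a single bond to O9, and O9 bears the former H6. In this class one molecule passes through the saddle point; level, geometries and harmonic frequencies: B3LYP-D3(BJ)/def2-SVP; an ideal gas, 298.15 K, 1 atm; barriers count from the reactant at its lowest located minimum. To the electronic barrier are added the changes in zero-point energy and thermal enthalpy and the entropy term, which is minus the temperature times the change in entropy. The electronic barrier of this step, 17.7 kcal/mol, becomes 14.7 kcal/mol in free energy: the correction amounts to -3.0 kcal/mol. Over 158 counted steps of the class: a median correction of -3.6 kcal/mol, -4.4 kcal/mol to -2.9 kcal/mol for four in five; this step's correction lies inside that range. A margin of 0.8 kcal/mol around the electronic barrier less 3.6 kcal/mol took in at least four in five of these steps: keep it for a further step. Here: 17.7 kcal/mol less 3.6 kcal/mol leaves 14.1 kcal/mol, against 14.7 kcal/mol computed: 0.6 kcal/mol apart, inside the margin. B3LYP-D3(BJ)/def2-SVP puts this step's electronic barrier too low: on the same geometries ωB97M-V/def2-TZVP gives 25.3 kcal/mol.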